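Exam question: for the reaction `C/[N:1]=[CH:8]/C.C#[C:7][CH2:6][NH2:4]>>[NH:4]=[CH2:6].C#[C:7][CH:8](C)[NH:1]C`, which bonds change, and what margin belongs to the barrier of a further step of its class?

The bonds to be made are C7-C8 and H4-N1; the bonds to be broken are C6-C7 and N4-H4. This step is classed by the bonds that change in it: a carbon-carbon bond forms, a hydrogen-nitrogen bond forms, a carbon-carbon bond breaks, a hydrogen-nitrogen bond breaks, a carbon-nitrogen single bond becomes a double bond and a carbon-nitrogen double bond becomes a single bond; the other members are steps that start from two molecules, taken from a public data set and computed anew, that share this pattern. In the steps of one class the same bonds change and the same ones share an atom; the members have at most 10 non-hydrogen atoms.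

One reactant, `C/[N:1]=[CH:8]/C`, is an imine: C8 is doubly bonded to N1 and carries a methyl group and one hydrogen, and N1 carries a methyl group. The other, `C#[C:7][CH2:6][NH2:4]`, is a primary amine with a terminal alkyne: N4 carries H4 and another hydrogen and is bonded to the methylene carbon C6, and C6 is bonded to C7, the inner carbon of the triple bond. The ethynyl group, attached through C7, is bonded to C6 in the amine and to C8 in the product, and H4 is bonded to N4 in the amine and to N1 in the product. C6-N4 rises to a double bond, and C8-N1 drops to a single bond. At the saddle point the reacting atoms form a ring of six atoms, running N1, C8, C7, C6, N4, H4. New in the products are the parent imine `[CH2:6]=[NH:4]`, in which N4 bears one hydrogen and C6 two, and the secondary amine `C#[C:7][CH:8](C)[NH:1]C`, in which C8 bears the ethynyl group, a methyl group, a hydrogen and N1, and N1 bears the former H4 and a methyl group.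

In this class two molecules meet at the saddle point; its barriers here are measured from the separated molecules, at B3LYP-D3(BJ)/def2-SVP, on that level's own geometries and harmonic frequencies, each gas ideal at 1 atm, 298.15 K. Zero-point energy, thermal enthalpy and entropy all change on the way up; the first two changes, and minus the temperature times the third, make the electronic barrier a free energy of activation. This step's barrier goes from 48.3 kcal/mol in electronic energy to 58.4 kcal/mol in free energy: by +10.1 kcal/mol. Taken alone the entropy term amounts to +12.2 kcal/mol; joining two freely moving molecules into one unit at the saddle point trades translation and rotation for vibration. Over 91 counted steps of the class: a median correction of +10.5 kcal/mol, +8.4 kcal/mol to +11.7 kcal/mol for four in five; this step's correction lies inside that range. The rule to carry over: electronic barrier plus 10.5 kcal/mol gives the barrier in free energy, within 2.1 kcal/mol for at least four in five counted steps. Here: 48.3 kcal/mol plus 10.5 kcal/mol makes 58.8 kcal/mol, against 58.4 kcal/mol computed: 0.4 kcal/mol apart, inside the margin. This step's electronic barrier is better taken from ωB97M-V/def2-TZVP, which on the same geometries gives 59.8 kcal/mol.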